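I start with the bonds. Here is the step as drawn: `C/[C:1]([CH:9]=[C:5](N)N)=[C:3](/C)N>>C[C:1]1=[CH:9][C:5](N)(N)[C:3]1(C)N`. One bond has to be made: C5-C3 forms. No bond breaks. Three others change their order instead. C5-C9 drops to a single bond. C3-C1 drops to a single bond. C1-C9 rises to a double bond.

Now I read the atoms. The carbon chain runs C3, C1, C9, C5. C3 carries a methyl group and an amino group. C1 carries a methyl group. C9 carries one hydrogen. C5 carries two amino groups. That makes two methyl groups and three amino groups, and I keep all of them on the same atoms through the step. The reactant has two double bonds in the chain: C3-C1 and C5-C9. The single bond C1-C9 stands between them. The ends of the chain are C3 and C5. Join those ends and a ring closes. I count its members: C1, C9, C5, C3. That is a ring of four atoms. The product has one double bond, C1-C9, inside that ring. Nothing leaves and nothing comes in, so reactant and product are isomers.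

That settles the bookkeeping. The open questions are about the path. How high is the climb? Where on the path does the transition state lie? Is there one stage or are there several? And where does the product end stand in energy against the reactant end?

I need my terms in place before any number. Energies are given in electronic energy at B3LYP-D3(BJ)/def2-SVP in the gas phase, unless something else is named, and a barrier is counted from the minimum at the reactant end of the path. Also, bond orders are Wiberg bond orders in the IAO basis and charges are IAO charges.

The atoms to watch are the chain ends, C3 and C5. At 23% of the stretch of the path in which the bonds change the electronic energy at B3LYP-D3(BJ)/def2-SVP in the gas phase is 33.3 kcal/mol above the minimum at the reactant end of the path, with C5-C3 at 2.50 Å (bond order 0.14).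

Next I go to the top of the climb. At the transition state the reacting atoms form a ring of four atoms, the same four I counted in the product. Where is that saddle point? The transition state lies at 56% of the stretch of the path in which the bonds change. I also want its place in terms of the bonds. Judged by how far the bond changes have come, the transition state is central. How high is it? The calculation gives a barrier of 40.7 kcal/mol in electronic energy above the minimum at the reactant end of the path at B3LYP-D3(BJ)/def2-SVP in the gas phase. Beside it stands a barrier of 41.7 kcal/mol in electronic energy above the minimum at the reactant end of the path at ωB97M-V/def2-TZVP//B3LYP-D3(BJ)/def2-SVP in the gas phase.

Does anything interrupt the path on either side of that saddle point? The path runs in one stage.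

Now the new bond alone. Where does it reach the midpoint of its change? C5-C3 reaches half of its change at 60% of the stretch of the path in which the bonds change.

I move on past the top and keep my eye on the same pair of atoms, C3 and C5. At 74% of the stretch of the path in which the bonds change the electronic energy at B3LYP-D3(BJ)/def2-SVP in the gas phase is 37.2 kcal/mol above the minimum at the reactant end of the path, with C5-C3 at 1.94 Å (bond order 0.64). At 74% of that stretch the path is not yet at its end: the energy there lies 17.0 kcal/mol above the minimum at the product end of the path. For the whole step the calculation has a reaction energy in electronic energy between the minima at the two ends of the path at B3LYP-D3(BJ)/def2-SVP in the gas phase that comes to 20.2 kcal/mol.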